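Start with what the forecaster could see, and what not. It saw the two drawn structures, `C[O:5][C@H:7](O)[C@H:8](C)[OH:3]` on one side and `C[O:5][C@H:8](C)[CH:7](O)[OH:3]` on the other, the list of bonds that change, and the method that the question was put in. It saw no number at all. You can read the same things off the drawing yourself. C7 and C8 are neighbours. C7 carries the methoxy oxygen O5 and a second hydroxyl group that stays where it is; C8 carries a methyl group and the hydroxyl oxygen O3. In the product the two oxygens have changed places. That means C7-O5 breaks and C8-O3 breaks, while C7-O3 forms and C8-O5 forms.

How did the forecaster get from there to a barrier? The forecaster pictured both oxygens bridging the two carbons at once, in a tight cyclic arrangement that should cost a great deal of energy. The forecaster judged oxygen to be a poor bridging atom, whose lone pairs would repel the electrons nearby. It reasoned that a lone pair of the spectator hydroxyl on C7 could help that carbon let go of O5, and that this should trim the barrier somewhat. The methyl group on C8 was expected to help only weakly.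

And the geometry? The forecaster argued that bonds of the same type are broken and made, so the saddle point should lie near the midpoint. It expected each bridging oxygen to stand roughly equally distant from both carbons. The forecaster thought C7 the more willing carbon to release its oxygen, and it guessed the breaking C7-O5 to be slightly shorter than the forming C7-O3.

Now to the optimised saddle point, where the reacting atoms C7, C8, O3 and O5 make a ring of four. Take the new bond at C7 to begin with. The structure has C7-O3 at 1.98 Å at the transition state, against C7-O3 at 1.40 Å at the product end of the path. On this distance, the blind forecast of 1.98 Å for C7-O3 at the transition state came out exactly right, which counts as a hit. What about the bond that C7 gives up? It starts with C7-O5 at 1.40 Å at the reactant end of the path, and the saddle point shows C7-O5 at 2.05 Å at the transition state. The forecast of 1.92 Å for C7-O5 came out 0.13 Å too short, which counts as a hit. But the guess that the breaking C7-O5 would be slightly shorter than the forming C7-O3 did not hold: it is the longer of the two. At the other carbon you find C8-O5 at 1.98 Å and C8-O3 at 1.92 Å.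

How far along is each bond? A word on terms: by bond order is meant the Wiberg bond order in the IAO basis, by charge the IAO charge, at B3LYP-D3(BJ)/def2-SVP. For the two breaking bonds, C7-O5 stands at 74% of its change in bond order at the transition state, and C8-O3 stands at 60% of its change in bond order. For the two forming ones, C7-O3 stands at 32% of its change in bond order, and C8-O5 stands at 34% of its change in bond order. Over all of them, the four forming and breaking bonds have made 50% of their change in bond order on average. Where does that put the saddle point on the path? Here the blind forecast that the transition state would be central holds: this is a central transition state.

That leaves the height. For the convention, energies are given in electronic energy at ωB97M-V/def2-TZVP//B3LYP-D3(BJ)/def2-SVP in the gas phase, unless something else is named, and a barrier is counted from the minimum at the reactant end of the path. The two ends of the path are separated by a 1.1 kcal/mol reaction energy in electronic energy between the minima at the two ends of the path at ωB97M-V/def2-TZVP//B3LYP-D3(BJ)/def2-SVP in the gas phase. Between them the calculation finds an 88.7 kcal/mol barrier in electronic energy above the minimum at the reactant end of the path at ωB97M-V/def2-TZVP//B3LYP-D3(BJ)/def2-SVP in the gas phase. As to that climb, the blind forecast of 56.0 kcal/mol for the barrier in electronic energy above the minimum at the reactant end of the path at ωB97M-V/def2-TZVP//B3LYP-D3(BJ)/def2-SVP in the gas phase came out 32.7 kcal/mol too low.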